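`C/[CH:8]=[N:2]\O.N/[N:9]=[CH:3]/N`

Student: When these two molecules join into a ring, what happens between the start and the end of the path?

Tutor: Look at the ring of four reacting atoms, C8, N2, C3 and N9. The whole change is `C/[CH:8]=[N:2]\O.N/[N:9]=[CH:3]/N>>C[CH:8]1[N:2](O)[CH:3](N)[N:9]1N`. One reactant is `C/[CH:8]=[N:2]\O`. In it C8 carries a methyl group and is doubly bonded to N2, which carries a hydroxyl group. The other reactant is `N/[N:9]=[CH:3]/N`. In it C3 carries an amino group and is doubly bonded to N9, which carries an amino group of its own. The product `C[CH:8]1[N:2](O)[CH:3](N)[N:9]1N` is a ring of two carbons and two nitrogens, all singly bonded.

Reading the drawings side by side, two bonds form. C8-N9 is a new bond between the partners, and N2-C3 is the other new bond. Inside each partner a double bond is given up: C8-N2 drops to a single bond, and C3-N9 drops to a single bond as well.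

That leaves the questions which the drawings do not settle. Do the two new bonds change together or one after the other? Where on the path does the transition state lie? How high is the barrier?

Two conventions before we walk along the path. For everything that follows, energies are given in electronic energy at B3LYP-D3(BJ)/def2-SVP in the gas phase, unless something else is named, and a barrier is counted from the complex of the two partners. And the bond orders are of Wiberg's kind, in the IAO basis.

Now take a point in the opening part of the stretch and look at the two gaps between the partners, carbon to nitrogen on each side of the ring. In the calculation, at 25% of the stretch of the path in which the bonds change the electronic energy at B3LYP-D3(BJ)/def2-SVP in the gas phase is 31.9 kcal/mol above the complex of the two partners, with C8-N9 at 1.92 Å (bond order 0.33), N2-C3 at 2.81 Å (0.04).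

Keep your eye on the same two distances and on the bond order written beside each of them. The thing to watch next is the side of the ring that joins N2 and C3, and what the energy is once we have gone on toward the product end. There, at 75% of that stretch the energy is 46.0 kcal/mol, with C8-N9 at 1.48 Å (bond order 0.94), N2-C3 at 2.08 Å (0.59).

Compare the two points yourself, bond by bond.

Between those two points lies the top of the path. As for its place, the transition state comes at 54% of the stretch of the path in which the bonds change.

How high is that top? The path itself has a barrier of 56.0 kcal/mol in electronic energy above the complex of the two partners at B3LYP-D3(BJ)/def2-SVP in the gas phase. A second energy evaluation on the same geometries yields a barrier of 54.4 kcal/mol in electronic energy above the complex of the two partners at ωB97M-V/def2-TZVP//B3LYP-D3(BJ)/def2-SVP in the gas phase.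

That leaves your question about the sequence of the two new bonds, and here the computed bond orders speak: along the path C8-N9 changes before N2-C3.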